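`Fc1cccc([C:5]2=[CH:4][CH:1]=[CH:8][C@@H:2]2[SiH3:6])c1>>Fc1cccc([C:5]2([SiH3:6])[CH:4]=[CH:1][CH:8]=[CH:2]2)c1`

`CO[C:5]1=[CH:4][CH:1]=[CH:8][C@@H:2]1[SiH3:6]>>CO[C:5]1([SiH3:6])[CH:4]=[CH:1][CH:8]=[CH:2]1`

The pair shown is made of two reactions of a single class: from left to right as drawn, a [1,5]-sigmatropic shift of a silyl group around a cyclopentadiene ring each time.

Both members start from the same frame: a five-membered carbon ring with one silyl group and one further substituent. Going round the ring, the atoms are C5, C4, C1, C8, C2 and back to C5. On the left-hand side of each member, Si6 is bonded to C2. On the right-hand side, Si6 is bonded to C5, so C5 now carries two substituents. Si6-C5 is the new bond and Si6-C2 is lost, the same in both members. In the ring, C2-C8 rises to a double bond, C4-C1 rises to a double bond, C5-C4 drops to a single bond and C1-C8 drops to a single bond. The one changed group is the substituent on C5: the 3-fluorophenyl member has a 3-fluorophenyl ring there, attached through a ring carbon, and the methoxy member has a methoxy group, attached through oxygen. On both sides this group stands directly on C5, an atom whose bonds change. On the left-hand side, C5 is the ring neighbour of C2; on the right-hand side, the group shares C5 with Si6. The fluorine of the 3-fluorophenyl member lies further off, on the outer ring.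

Both reaction energies are defined alike: the difference between the reactant and the product, each at its lowest located minimum, with the left-hand side subtracted; a difference of 1.0 kcal/mol or less is too close to call; above that, the lower reaction energy is the more negative or less positive one; the same structures, those optimised in the gas phase, are used in both media; only the medium changes; the reaction energies stay electronic and at B3LYP-D3(BJ)/def2-SVP. In the gas phase, 7.5 kcal/mol is computed as the reaction energy of the 3-fluorophenyl member, 14.8 kcal/mol as that of the methoxy member: the 3-fluorophenyl member is lower in reaction energy by 7.3 kcal/mol. The 3-fluorophenyl member's reaction energy in a conductor-like polarizable continuum model of toluene amounts to 7.7 kcal/mol, the methoxy member's to 14.8 kcal/mol: the 3-fluorophenyl member is lower in reaction energy by 7.1 kcal/mol. The methoxy member's reaction energy less the 3-fluorophenyl member's equals the energy of an exchange on paper, in which the methoxy member's reaction runs forwards and the 3-fluorophenyl member's backwards. On going from the gas phase to the conductor-like model of toluene the reaction energy of the 3-fluorophenyl member shifts by +0.2 kcal/mol, the one of the methoxy member by 0.0 kcal/mol: the difference goes from +7.3 kcal/mol to +7.1 kcal/mol, a change of 0.2 kcal/mol. Within the class (127 counted pairs from 106 reactions), 0.2 kcal/mol is the median size of a difference's change, 0.1 kcal/mol that of a reaction energy's shift; in eight pairs out of ten the change is 0.3 kcal/mol or less; of 108 pairs with a lower member in the gas phase, that member is still the lower in the conductor-like model of toluene in 105, the other one in none, and the call is too close in 3; this pair was itself counted. Given a further pair from this class, take the difference in the conductor-like model of toluene to be its value in the gas phase: within 0.3 kcal/mol of that value eight times out of ten; the ranking is kept in 105 of 108 ranked pairs; single reaction energies are shifted no more than differences in this class: 0.1 kcal/mol against 0.2 kcal/mol in the median; agreement between the two settings is counted; the accuracy of the continuum model is a separate matter. Carried over unchanged, this pair's difference would be off by 0.2 kcal/mol, within the 0.3 kcal/mol allowed; in the gas phase as in the conductor-like model of toluene, the lower reaction energy belongs to the 3-fluorophenyl member.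

How often such an estimate holds was counted on some computed cases of the class; for further cases it may hold less often.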